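`COC(=O)[C:7]1=[C:6](c2ccc(F)cc2)[N:9](C)[C:3](=[O:10])[C:5]1=[O:2]>>COC(=O)[C:7](/[C:6](c1ccc(F)cc1)=[N:9]/C)=[C:5]=[O:2].[C-:3]#[O+:10]`

`COC(=O)[C:7]1=[C:6](C(F)(F)F)[N:9](C)[C:3](=[O:10])[C:5]1=O>>COC(=O)[C:7](/[C:6](C(F)(F)F)=[N:9]/C)=[C:5]=O.[C-:3]#[O+:10]`

The two reactions drawn here belong to one class: read from left to right, each is a loss of carbon monoxide from a pyrrole-2,3-dione to an imidoylketene.

In both the 4-fluorophenyl member and the trifluoromethyl member, the reactant is a five-membered ring of C7, C6, N9, C3 and C5, with a double bond between C7 and C6. C3 and C5 are adjacent carbonyl carbons of the ring: C3 carries O10, and C5 carries an oxygen of its own. N9 bears a methyl group, and C7 bears a methyl ester group. Two ring bonds break, N9-C3 and C3-C5, and no bond forms between atoms that were unbonded in the reactant. C3 departs with O10 as carbon monoxide, and C3-O10 rises to the triple bond of that molecule. N9-C6 rises to a double bond, C5-C7 rises to a double bond, and C7-C6 drops to a single bond. The other product is an open chain: N9, still bearing its methyl group, is the nitrogen of an imine at C6, and C7, still bearing the ester group, is joined to C5 and its oxygen as a ketene.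

The one group that is changed sits on C6: a 4-fluorophenyl ring in the 4-fluorophenyl member, a trifluoromethyl group in the trifluoromethyl member. C6 keeps its three neighbours, so no bond to it breaks or forms. It is bonded directly to N9, one end of the breaking bond N9-C3, and stands two bonds from C3.

Gaps of 1.0 kcal/mol or less are left uncalled; both members' barriers are counted from the reactant at its lowest located minimum; both media use one set of geometries, optimised in the gas phase; electronic energy and the level B3LYP-D3(BJ)/def2-SVP apply to every barrier here.

In the gas phase one finds a barrier of 46.0 kcal/mol for the 4-fluorophenyl member and of 43.3 kcal/mol for the trifluoromethyl member: the trifluoromethyl member has the lower barrier, by 2.7 kcal/mol.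

For the 4-fluorophenyl member the barrier in a conductor-like polarizable continuum model of toluene is 49.0 kcal/mol, for the trifluoromethyl member it is 45.3 kcal/mol; the trifluoromethyl member's is the lower by 3.7 kcal/mol.

The barriers move by +3.0 kcal/mol for the 4-fluorophenyl member and by +2.0 kcal/mol for the trifluoromethyl member between the gas phase and the conductor-like model of toluene; the gap between the two, counted as the trifluoromethyl member's barrier less the 4-fluorophenyl member's, changes from -2.7 kcal/mol to -3.7 kcal/mol, by 1.0 kcal/mol.

Among 202 counted pairs that 139 reactions of the class form, barriers move by 2.7 kcal/mol in the median, gaps by 0.4 kcal/mol, each taken without its sign; in eight of ten pairs the gap moves by 0.9 kcal/mol at most; of the 139 pairs whose gap is called in the gas phase, the order in the conductor-like model of toluene is the same in 134, the reverse in none and too close to call in 5; the count takes in this pair too.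

For a further pair of this class, what the gap is in the gas phase serves as the estimate in the conductor-like model of toluene, and eight of ten stay within 0.9 kcal/mol of that; a barrier by itself moves by 2.7 kcal/mol in the median, at least twice as far as a gap (0.4 kcal/mol); the 0.9 kcal/mol comes from the spread of the gaps' moves and says nothing of the error of the continuum model.

With 1.0 kcal/mol, the move of this pair's gap lies beyond the allowance of 0.9 kcal/mol; the trifluoromethyl member has the lower barrier in the gas phase and in the conductor-like model of toluene alike: the order holds.

How often such an estimate holds was counted on some computed cases of the class; for further cases it may hold less often.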